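Picture what the forecaster had in front of it: two drawn structures, the list of bonds that change, and nothing that a program had worked out. You can see the same things. The reactant is `C[C:9](=O)[O:5][CH:4]=[CH2:2]`, the product is `C[C:9](=O)[CH2:2][CH:4]=[O:5]`. In the reactant the acyl carbon C9 is bonded to O5, and O5 sits on C4, which is drawn with a double bond to the terminal carbon C2. In the product C9 is bonded to C2, and C4 is drawn with a double bond to O5. Read the changes off one by one. C9-O5 breaks. C9-C2 forms. C2-C4 drops to a single bond. C4-O5 rises to a double bond. The reacting atoms C9, O5, C4 and C2 form a ring of four atoms at the transition state. What could the forecaster not see? Any energy, any length, any bond order.

How did it reason toward the barrier? The forecaster reasoned that a shift of the acetyl group through a four-centre arrangement could not profit from good orbital overlap, so that the climb should be costly. It thought that the acetyl carbonyl group might give some relief by letting C9 stay roughly trigonal. It expected positive character on the acyl carbon and negative character on O5 to develop, and it expected this to soften the cost only in part.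

And the geometry? The forecaster pictured both partial bonds as stretched, with C9 placed between O5 and C2. It judged the reaction to release a moderate amount of energy, and it expected the two partial bonds to be developed to a like degree. The forecaster concluded that the transition state should be central.

The data set of Grambow, Pattanaik and Green gives the saddle point and the energies at ωB97X-D3/def2-TZVP: electronic energies in the gas phase, each side as the set optimised it. Ours, at B3LYP-D3(BJ)/def2-SVP on the set's geometries, are the bond orders (Wiberg, IAO basis), the IAO charges and any energy named at that level. The set checked that the motion of the imaginary mode fits the bonds that change, and it reports no path followed down from the saddle point. In the set the step runs the other way round, from the side told here as the product; the barrier at the set's level is counted from the set's own energies of the saddle point and of the side told here as the reactant.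

Take the breaking bond as your opening item. The optimised structures show a C9-O5 distance of 1.36 Å in the reactant and a C9-O5 distance of 1.80 Å at the transition state. On that stretched carbon-oxygen contact: the forecast of 1.95 Å for C9-O5 came out 0.15 Å too long, which counts as a hit. Now look at the other side of C9. The saddle point has a C9-C2 distance of 2.09 Å, to be set beside a C9-C2 distance of 1.52 Å in the product. The blind forecast of 2.10 Å for C9-C2 at the transition state came out 0.01 Å too long, which counts as a hit.

How strong are these two contacts at the saddle point? In bond orders you find a bond order of 0.44 for C9-O5 and a bond order of 0.37 for C9-C2. The two bonds of the three-atom unit come with a bond order of 1.37 for C2-C4 and a bond order of 1.44 for C4-O5. Expressed as shares of the change, C9-O5 stands at 59% of its change in bond order, and C9-C2 stands at 38% of its change in bond order. A single figure for both is also at hand: on average the two forming and breaking bonds stand at 48% of their change in bond order. Where does that place the saddle point between the two sides? As to its position, the blind forecast that the transition state would be central holds: this is a central transition state.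

Now the energies. For the balance of the two sides the calculation gives a reaction energy that comes to -2.4 kcal/mol. The way back has a reverse barrier of 57.6 kcal/mol above the product. How high is the climb in the direction told here? The computed saddle point stands for a 55.2 kcal/mol barrier above the reactant. For the height of the climb, the blind forecast of 47.0 kcal/mol for the barrier came out 8.2 kcal/mol too low.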